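`O=[C:1]1[CH2:3][CH2:6][C@@H:4]1c1ncco1`

Start from what sits on the four-membered ring as drawn, a carbonyl group at C1 and an oxazole ring at C4: `O=[C:1]1[CH2:3][CH2:6][C@@H:4]1c1ncco1>>O=[C:1]=[CH2:3].c1coc([CH:4]=[CH2:6])n1`. The step drawn here, read from left to right, is a [2+2] cycloreversion of a cyclobutanone to a ketene and an alkene.

Going round the ring of the reactant: C1 is the carbonyl carbon, bonded to its oxygen by a double bond and carrying no hydrogen. C3 is a methylene group bonded to C1, and C6 is a second methylene group bonded to C3. C4 is bonded to C6 and to C1, which gives the four ring carbons in the order C1, C3, C6, C4. C4 carries one hydrogen and the oxazole, and it is the one stereocentre of the molecule. The oxazole is a five-membered ring holding one nitrogen and one oxygen, attached to C4 through the carbon between those two heteroatoms. None of its atoms is among the reacting atoms.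

Of the four ring bonds, C3-C6 and C4-C1 share no atom, and these are the two that break. C3-C1 rises to a double bond. C6-C4 rises to a double bond. The four-membered ring is gone, and two molecules stand in its place. In the ketene, C1 carries the oxygen and a double bond to C3, which is now a methylene end. In the alkene, C4 carries its hydrogen, the oxazole and a double bond to C6, the other methylene end, and C4 is a stereocentre no longer.

In this class one molecule passes through the saddle point; level, geometries and harmonic frequencies: B3LYP-D3(BJ)/def2-SVP, gas phase; both barriers count from the reactant at its lowest located minimum. Added here is the change in zero-point energy, the energy that a molecule's vibrations keep even at absolute zero. This reaction's barrier: 49.1 kcal/mol in electronic energy, 46.8 kcal/mol with zero-point energy; the correction is -2.3 kcal/mol. Four in five of 44 counted reactions of the class show a correction from -2.6 kcal/mol to -2.0 kcal/mol, median -2.2 kcal/mol. For a further reaction of the class: its electronic barrier less 2.2 kcal/mol, margin 0.4 kcal/mol: enough in at least four of five counted reactions. Here: 49.1 kcal/mol less 2.2 kcal/mol leaves 46.9 kcal/mol, against 46.8 kcal/mol computed: 0.1 kcal/mol apart, inside the margin.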